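In `c1ccc([C:2](c2ccccn2)=[CH:6][CH2:4][N:8]=[N+:7]=[N-:3])nc1>>c1ccc([C:2](c2ccccn2)([N:3]=[N+:7]=[N-:8])[CH:6]=[CH2:4])nc1`, the bond to be made is N3-C2 and the bond to be broken is N8-C4.

As drawn, from left to right, this step is a [3,3]-sigmatropic shift of an allylic azide (Winstein rearrangement).

What is the reactant? It is the azide `[N-:3]=[N+:7]=[N:8][CH2:4][CH:6]=[C:2](c1ccccn1)c1ccccn1`, built on a three-carbon unit in which C2 and C6 are joined by a double bond and C6 and C4 by a single bond.

What sits at the carbon atoms of that unit? C4 is a methylene carbon bearing N8. C6 bears one hydrogen. C2 bears no hydrogen: two unsubstituted pyridine rings stand on it, each joined through the ring carbon next to its ring nitrogen.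

How is the azide drawn? Its three nitrogens stand in a row, N8, N7 and N3, joined by double bonds. N7 carries a positive formal charge, and N3, the free end, carries a negative one. The atoms C2, C6, C4, N8, N7 and N3 run in one line of bonds, and C2 and N3 are its two ends.

What is new in the product, `[CH2:4]=[CH:6][C:2]([N:3]=[N+:7]=[N-:8])(c1ccccn1)c1ccccn1`? C4-C6 rises to a double bond, and C6-C2 drops to a single bond. C2 is now a quaternary carbon bearing N3, C6 and both pyridine rings. C4 is now the methylene end of a vinyl group. N8 is now the free end of the azide and carries the negative formal charge.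

Gas phase, electronic energies, barriers from the reactant at its lowest located minimum; the geometries come from B3LYP-D3(BJ)/def2-SVP.

This step's barrier is 26.9 kcal/mol at B3LYP-D3(BJ)/def2-SVP and 25.0 kcal/mol at B3LYP-D3(BJ)/def2-TZVP: it moves by -1.9 kcal/mol.

The class's own record, 71 steps computed alike: a median move of -2.2 kcal/mol, eight of ten from -2.6 kcal/mol to -1.6 kcal/mol: this step lies inside that span.

What carries over to a next step computed alike is the barrier at B3LYP-D3(BJ)/def2-SVP plus the class's median, with an allowance of 0.6 kcal/mol, as an estimate of the barrier at B3LYP-D3(BJ)/def2-TZVP: it held in eight of ten or more of these steps.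

Taken as it is, this step's barrier at B3LYP-D3(BJ)/def2-SVP misses the one at B3LYP-D3(BJ)/def2-TZVP by 1.9 kcal/mol; adding the median gives 24.7 kcal/mol and leaves 0.3 kcal/mol: within the allowance.

This step is itself among the 71 steps counted.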